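In `C[C:1]1=[CH:2][C@H:7](C(F)F)[O:3]1>>C[C:1](/[CH:2]=[CH:7]/C(F)F)=[O:3]` the bond that has to break is O3-C7, and no two atoms that stand apart in the reactant have to be joined. As drawn, from left to right, this step is a four-electron ring opening of a 2H-oxete. The reactant is a four-membered ring of C1, C2, C7 and O3, with a double bond between C1 and C2. C1 carries a methyl group, C2 one hydrogen, and C7, a stereocentre, one hydrogen and the difluoromethyl group. The product is an open-chain methyl ketone, with C1 as the carbonyl carbon and O3 as its oxygen. O3-C1 rises to a double bond. C1-C2 drops to a single bond. C2-C7 rises to a double bond, drawn trans, with C1 and the difluoromethyl group on opposite sides of it. C7 is no stereocentre in the product. No structure was relaxed in a solvent model: each such model acts on the gas-phase geometries as they are; the barriers told here are electronic energies, all at B3LYP-D3(BJ)/def2-SVP; a barrier is counted from the reactant at its lowest located minimum. From a conductor-like polarizable continuum model of acetonitrile to the SMD (solvation model based on density) continuum model of acetonitrile this step's barrier goes from 28.2 kcal/mol to 28.4 kcal/mol; the shift with the change of model is +0.2 kcal/mol. Taking the 318 counted steps of the class together, the barrier shifts by a median of +0.3 kcal/mol, in eight of ten steps by +0.1 kcal/mol to +0.5 kcal/mol; this step is one of the counted; it lies within that span. If a further step of this class is in question, add 0.3 kcal/mol to the value in the conductor-like model of acetonitrile, and the result estimates that step's barrier in the SMD model of acetonitrile, plus or minus 0.2 kcal/mol (so far does the span reach from its median); no error of a continuum model is in that margin, only the spread of the shift; with 0.2 kcal/mol of margin on 0.3 kcal/mol, eight cases of ten share the sign of the shift, while its size runs from +0.1 kcal/mol to +0.5 kcal/mol. Taking this step as the case, 28.2 kcal/mol plus 0.3 kcal/mol is 28.5 kcal/mol; computed in the SMD model of acetonitrile, the barrier is 28.4 kcal/mol; the gap, 0.1 kcal/mol, lies inside the margin; had nothing been added, 0.2 kcal/mol would lie between the two.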